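The structures as drawn frame the case: `C([N:4]1C[C@H]2CCN([C@H]2C1)c1ccc(cc1)-c1ccc(C#N)cc1)C1CC1.C=C[CH2:1][Br:5]>>C=C[CH2:1][N@+:4]1(CC2CC2)C[C@H]2CCN(c3ccc(-c4ccc(C#N)cc4)cc3)[C@H]2C1.[Br-:5]`. The substrate holds two fused five-membered rings, and one of its two ring nitrogens carries a biphenyl unit bearing a cyano group. The other ring nitrogen is N4, which bears a cyclopropylmethyl group and is flanked by two ring methylene carbons. In the allyl bromide, C1 is a methylene carbon bearing Br5 and a vinyl group. Between the two sides, the N4-C1 bond forms and the C1-Br5 bond breaks; in the product N4 is a quaternary centre with a positive formal charge, and Br5 is bromide. What happens here is an SN2 attack on an alkyl halide by a tertiary amine.

How high is the saddle point of this step, and which number is meant when one speaks of the barrier? How far does that number move with the kind of energy, and with the zero of the count?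

One convention governs what follows: numbers mean gas-phase electronic energy, counted from the separate molecules, where nothing else is named. Energies and geometries were produced by a neural network potential named OrbMol v2. On that footing this step carries a barrier of 21.8 kcal/mol, in electronic energy, above the isolated molecules. The path was followed from a single starting conformer.

What of the kind of energy? In the treatment of low modes after Grimme, the entropy of each vibration lies between that of a harmonic oscillator and that of a free rotor, the closer to the rotor the softer the vibration, while zero-point energy and enthalpy stay harmonic. Free energy (1 atm, 298 K, Grimme's treatment of low modes) instead of electronic energy lifts the barrier measured from the separated molecules by 14.9 kcal/mol. The free-energy figure for the step is a barrier of 36.7 kcal/mol, in free energy, above the separate molecules.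

From where, then, is the barrier counted? The two partners also form a minimum of their own, and this offers a second zero. The same saddle point carries a barrier of 26.7 kcal/mol, in electronic energy, above the partners' complex. The electronic barrier is 4.9 kcal/mol higher from the two partners' complex than from the separate molecules. The free-energy counterpart is a barrier of 29.4 kcal/mol, in free energy, above the complex of both partners. The potential approximates ωB97M-V in def2-TZVPD.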